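Start with the drawing, and with the groups you can read off it: `CC(C)(C)[C:2]1=[C:6](Cl)[CH2:3][S:1](=O)(=O)[CH2:7]1>>CC(C)(C)[C:2]([C:6](Cl)=[CH2:3])=[CH2:7].O=[S:1]=O`. As drawn, from left to right, this step is a cheletropic loss of sulfur dioxide from a 3-sulfolene to a diene.

What do you see on the left? A single molecule with a five-membered ring, made up of S1, C3, C6, C2 and C7. S1 carries two oxygens, each by a double bond, and its two ring neighbours, C3 and C7, are methylene carbons. The ring's one carbon-carbon double bond lies between C2 and C6. What sits on those two carbons? C2 bears a tert-butyl group, and C6 bears a chlorine atom.

And on the right? You now have two separate molecules. One is an open-chain diene whose four-carbon backbone runs C3, C6, C2, C7, with C3 and C7 as its methylene ends. The other is sulfur dioxide, which is S1 with its two oxygens.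

Which bonds are gone? C3-S1 breaks, and C7-S1 breaks in the same step. Which bonds are new? You will find no pair of atoms joined on the right that was unjoined on the left. Among the carbons, C3-C6 rises to a double bond, C2-C7 rises to a double bond, and C6-C2 drops to a single bond.

Each reaction energy is taken between the separate, relaxed molecules of the two sides; the two levels differ in how the energy is computed, not in the structures: the geometries are those of B3LYP-D3(BJ)/def2-SVP; all energies are electronic energies in the gas phase.

The reaction energy of this step is 9.7 kcal/mol at B3LYP-D3(BJ)/def2-SVP, 15.1 kcal/mol at B3LYP-D3(BJ)/def2-TZVP; the shift is +5.4 kcal/mol.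

For this class (493 counted steps), the shift has a median of +4.1 kcal/mol, eight of ten from +2.3 kcal/mol to +5.6 kcal/mol; this step is among those counted and lies inside that span.

Given a further step of the class, the reaction energy at B3LYP-D3(BJ)/def2-TZVP is estimated as the one at B3LYP-D3(BJ)/def2-SVP plus 4.1 kcal/mol, usually to within 1.8 kcal/mol (how far that span reaches from its median); the margin tells how well the one level can stand in for the other in this class, not how accurate either is.

On this step: 9.7 kcal/mol plus 4.1 kcal/mol gives 13.8 kcal/mol; at B3LYP-D3(BJ)/def2-TZVP the calculation gives 15.1 kcal/mol, 1.3 kcal/mol away, inside the margin.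

How often such an estimate holds was counted on some computed cases of the class; for further cases it may hold less often.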